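The bonds that have to be made and broken stand in the labelled reaction `C[C-:8](C)[NH+:6]=[CH2:4].C[CH2:2]O>>C[C:8](C)([NH:6][CH3:4])[CH:2](C)O`. Sorted by what happens to the bonds, this step stands with steps that start from two molecules, from a public data set, recomputed at one level, in which likewise a carbon-carbon bond forms, a carbon-hydrogen bond forms, a carbon-hydrogen bond breaks and a carbon-nitrogen double bond becomes a single bond. The sorting looks at the changing bonds and at which of them share an atom, at nothing beyond in the molecules; the members hold up to 10 non-hydrogen atoms. C8-C2 forms, C4-H2 forms, C2-H2 breaks and C4-N6 drops to a single bond. One molecule, `C[C-:8](C)[NH+:6]=[CH2:4]`, has as its core a chain of three heavy atoms. Its C4 is a methylene end, double-bonded to N6; N6 bears one hydrogen and the formal positive charge and is singly bonded to C8; C8 bears two methyl groups and the formal negative charge. The other molecule is ethanol, `C[CH2:2]O`, which is neutral, and its C2 bears a methyl group, a hydroxyl group, H2 and a second hydrogen. At the saddle point the reacting atoms C2, H2, C4, N6 and C8 form a ring of five atoms. The product, `C[C:8](C)([NH:6][CH3:4])[CH:2](C)O`, is a neutral amino alcohol. In it C8 is joined to C2 and carries no formal charge, C4 has become a methyl group on N6 by taking up H2, N6 is an uncharged amine nitrogen that keeps its hydrogen, and C2 bears one hydrogen. The two barriers are taken from the separated molecules; one level serves throughout, B3LYP-D3(BJ)/def2-SVP in the gas phase, for geometries and harmonic frequencies too; in this class two molecules meet at the saddle point. A barrier with zero-point energy is the electronic barrier plus the change in the energy that vibrations retain at absolute zero. The electronic barrier of this step, 28.5 kcal/mol, becomes 27.4 kcal/mol with zero-point energy: the correction amounts to -1.1 kcal/mol. Four in five of 64 counted steps of the class show a correction from -1.6 kcal/mol to -0.2 kcal/mol, median -0.9 kcal/mol; this step's correction lies inside that range. The rule to carry over: electronic barrier less 0.9 kcal/mol gives the barrier with zero-point energy, within 0.7 kcal/mol for at least four in five counted steps. Here: 27.6 kcal/mol with the median correction, 27.4 kcal/mol by the calculation: 0.2 kcal/mol apart, inside the margin.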